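Question: for the reaction `F[Si:6](F)(F)[CH2:8]/[CH:2]=[CH:5]/c1ccoc1>>F[Si:6](F)(F)[C@H:5](c1ccoc1)[CH:2]=[CH2:8]`, how high is the barrier and where on the path does the transition state lie?

Answer: Start with the groups on and next to the reacting atoms. In the reactant Si6 carries three fluorine atoms and is bonded to the methylene carbon C8. C8 is joined to C2, and C2 is double-bonded to C5. C5 carries one hydrogen and the furan ring. That ring has five members, one of them oxygen, and it is attached through a carbon that has no bond to the ring oxygen. In the product the same silicon, still with its three fluorine atoms, stands on C5. C5 then bears four different groups: the silicon group, a hydrogen, the furan ring and a vinyl group made up of C2 and C8. Si6-C5 forms and Si6-C8 breaks. Between the carbons, C8-C2 rises to a double bond and C2-C5 drops to a single bond. The silicon has thus gone from one end of the chain C8, C2, C5 to the other. The step drawn here, read from left to right, is a 1,3-silyl shift of an allylsilane.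

Two things are open: what the passage of the silicon from C8 to C5 costs in energy, and where on the path the transition state comes. For the numbers, the level is B3LYP-D3(BJ)/def2-SVP in the gas phase, the energies are given in electronic energy and a barrier is counted from the minimum at the reactant end of the path, unless something else is named. By bond order is meant the Wiberg bond order in the IAO basis, by charge the IAO charge.

The bonds to look at are Si6-C5, the one that forms, and Si6-C8, the one that breaks. 2% of the way along the stretch of the path in which the bonds change, the electronic energy at B3LYP-D3(BJ)/def2-SVP in the gas phase lies 24.3 kcal/mol above the minimum at the reactant end of the path; Si6-C5 measures 2.74 Å (bond order 0.06), Si6-C8 measures 1.87 Å (0.79). Along the path the bonds change in one stage.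

Where does the transition state lie? The transition state comes at 54% of the stretch of the path in which the bonds change. How far have the two bonds at Si6 changed there? At the transition state the two forming and breaking bonds stand, on average, at 53% of their change in bond order; under 40% counts as early and over 60% as late, so it is central; the per cent of the stretch measures something else, the place on the way. The atoms to read at that point are again Si6, C5 and C8. 54% of the way along the stretch of the path in which the bonds change, the electronic energy at B3LYP-D3(BJ)/def2-SVP in the gas phase lies 48.3 kcal/mol above the minimum at the reactant end of the path; Si6-C5 measures 2.18 Å (bond order 0.34), Si6-C8 measures 2.22 Å (0.31).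

From the point at 54% of that stretch the energy has 41.6 kcal/mol yet to fall to the minimum at the product end of the path. The calculation gives a 6.7 kcal/mol reaction energy between the minima at the two ends of the path, in electronic energy at B3LYP-D3(BJ)/def2-SVP in the gas phase for the step.

How high is the barrier of the step? The calculation finds a barrier that comes to 48.3 kcal/mol above the minimum at the reactant end of the path, in electronic energy at B3LYP-D3(BJ)/def2-SVP in the gas phase. Beside it stands a barrier that comes to 48.3 kcal/mol above the minimum at the reactant end of the path, in electronic energy at ωB97M-V/def2-TZVP//B3LYP-D3(BJ)/def2-SVP in the gas phase.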